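In `COC(=O)[C:6]1=[CH:7][CH:5]=[CH:8]C1.FC[CH:9]=[O:3]>>COC(=O)[C@:6]12C[C@H:8]([CH:5]=[CH:7]1)[C@@H:9](CF)[O:3]2`, two new bonds have to be made: C8-C9 and C6-O3. C8 of the ring bonds to the carbonyl carbon C9, and C6, the ring carbon that bears the ester group, bonds to the carbonyl oxygen O3. C9-O3 drops to a single bond. Inside the ring, C7-C6 and C8-C5 drop to single bonds, and C5-C7 rises to a double bond. The carbon ring of the diene thus gains a bridge of O3 and C9 between C6 and C8.

What is varied in this reaction? The diene `COC(=O)[C:6]1=[CH:7][CH:5]=[CH:8]C1` stays as it is. The aldehyde is `[O:3]=[CH:9]CF` in the fluoro member and `[O:3]=[CH:9]CC(F)F` in the difluoromethyl member. In both, C9 carries a methylene carbon. That methylene carbon bears a fluorine atom in the one member and a difluoromethyl group in the other. The varied group therefore stands on no reacting atom; it sits on the carbon next to C9, an atom that gains a bond. C6 and O3 lie at the other new bond.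

Does a change at that place reach the barrier at all? The setting, unless another is named: electronic energy, ωB97M-V/def2-TZVP//B3LYP-D3(BJ)/def2-SVP, the gas phase, with a barrier measured from the separated molecules. In the calculation, from the fluoro member to the difluoromethyl member the barrier in electronic energy above the separated molecules at ωB97M-V/def2-TZVP//B3LYP-D3(BJ)/def2-SVP in the gas phase goes up by 1.4 kcal/mol, from 20.6 kcal/mol to 22.0 kcal/mol.

What do the two transition states look like? In each member the reacting atoms form a ring of six atoms, and each transition state is exo, with the ester carbonyl group s-trans to the reacting double bond beside it. The bond orders are of Wiberg's kind, in the IAO basis, at B3LYP-D3(BJ)/def2-SVP.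

The varied group stands nearest to C9, and C9 is the carbon of C8-C9, so that bond is the one to ask about at the start. Has it come further than C6-O3 in the fluoro member? At the transition state of the fluoro member, C8-C9 is further along than C6-O3.

The same question goes to the other member, this time from the side of the oxygen bond. At the transition state of the difluoromethyl member, C6-O3 is less advanced than C8-C9.

How far have the two bonds come, one by one and on average, and how evenly do they change? The two members are about the same in the mean share of their change in bond order that the two forming bonds have made, the share of its change in bond order that C8-C9 has made, the share of its change in bond order that C6-O3 has made and the synchronicity, all at the transition state.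

Where on the path does the saddle point stand? The transition state is central in both members.

Where does the step end, once the bridge has closed? The reaction energy in electronic energy between the separate, relaxed molecules of the two sides at ωB97M-V/def2-TZVP//B3LYP-D3(BJ)/def2-SVP in the gas phase for the fluoro member, -9.3 kcal/mol, and that for the difluoromethyl member, -9.3 kcal/mol, are about the same.

One question remains: what do the barriers come to at the level used for the geometries? The barrier in electronic energy above the separated molecules at B3LYP-D3(BJ)/def2-SVP in the gas phase for the fluoro member, 16.6 kcal/mol, is lower than that for the difluoromethyl member, 19.0 kcal/mol.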